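Let us put the step on the board: `C(C)(C)(C)c1cc(c(O)c(OC[CH:8]=[CH2:1])[c:9]1)[C@H]1C=CCCC1>>C(C)(c1cc(c(c2OC[CH:8][CH2:1][c:9]21)O)[C@H]1C=CCCC1)(C)C`. One bond has to be made, C1-C9, and no bond has to break outright. C1-C8 turns into a single bond. The reaction is a six-membered ring closure by an aryl radical on an allyl group.

Now the neighbours of the reacting atoms. C9 is the radical centre on the benzene ring. On one side it has the ring carbon that carries the tert-butyl group, and on the other the ring carbon that carries the allyl oxygen. The hydroxyl group stands on the ring carbon beside that oxygen, and the cyclohexenyl group on the next carbon round. C1 is the terminal methylene of the allyl group. C8 is the inner alkene carbon, and it bears the methylene attached to the oxygen. In the product as drawn, the radical centre is C8, inside the new ring.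

What do we want to know? How close are C1 and C9 in the transition structure? How far has C1-C8 moved from its length in the reactant?

In the reactant we have a C1-C8 length of 1.32 Å at the reactant end of the path. The transition state shows C1-C9 measuring 2.30 Å in the transition state, with C1-C8 of length 1.35 Å at the saddle point. The product has C1-C9 of length 1.52 Å in the path's last minimum, with C1-C8 at 1.49 Å at the product end of the path.

Now we turn to the energies. For these, energies are gas-phase free energy (Grimme's treatment of low modes, 298 K, 1 atm), measured from the starting minimum. Coordinates and energies are those of OrbMol v2 (a neural network potential). How high is the climb to the transition state? The closure of the ring has a barrier that comes to 8.4 kcal/mol. And how do the two sides of the step compare? The calculation returns a -29.6 kcal/mol reaction energy between the minima at either end. The barrier rests on a single starting conformer. The potential was built to copy ωB97M-V with def2-TZVPD.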